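We stand at the board with what the forecaster could see: the drawn structures and the bonds that change. It could see no number of the calculation. We write the step as `O(c1ccc(Cl)cc1)CCCNc1c([c:9]([O-:3])nc(n1)N)N=O.[Br:5][CH2:2]C=C>>O(CCCNc1c([c:9]([O:3][CH2:2]C=C)nc(N)n1)N=O)c1ccc(cc1)Cl.[Br-:5]`.

What happens here is a halide displacement at carbon by an aryloxide.

Let us read the drawing slowly. O3 bears the formal negative charge and sits on C9 of a six-membered ring with two nitrogens. That ring also carries an amino group, a nitroso group and a side chain ending in a chlorinated benzene ring. In the allyl bromide, C2 bears Br5 and a vinyl group. O3-C2 forms and C2-Br5 breaks.

The forecaster reasoned that the charge on O3 should spread over the ring nitrogens and into the nitroso group. It reasoned that O3 would then be a weak and stabilised donor with little drive to attack. The forecaster expected the vinyl group to stabilise the transition state and bromide to leave well. The forecaster reasoned that the electronic saddle should therefore lie low. The forecaster assumed that bringing the two molecules together should add a cost in free energy. The forecaster guessed a value for the barrier on those grounds. The forecaster expected a fairly central or slightly late transition state. It guessed a length for O3-C2 and a length for C2-Br5 to go with that picture.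

Now we turn to the calculation.

The source of both energies and geometries is OrbMol v2, which is a neural network potential.

Barriers start from the separate molecules, in gas-phase free energy (Grimme's treatment of low modes, 1 atm and 298 K), save where noted.

For the step as drawn, the calculation finds a barrier of 17.4 kcal/mol. The blind guess of 13.0 kcal/mol for the barrier came out 4.4 kcal/mol too low. The overall balance is a reaction energy of 2.2 kcal/mol between the separated, relaxed molecules of both sides. The path started from a single initial conformer.

We look next at the transition state itself. GFN2-xTB supplied both the charges and the Wiberg bond orders. On that footing we find O3-C2 with a bond order of 0.29 at the transition state, C2-Br5 with a bond order of 0.45 and C9-O3 with a bond order of 1.50. The substrate has given up charge at the transition state, and the allyl bromide has taken up charge at the transition state.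

Now the lengths, with the new bond to oxygen on the board. The product has O3-C2 at 1.45 Å at the path's product end. The saddle point has O3-C2 measuring 2.05 Å at the saddle. The guess of 1.98 Å for O3-C2 came out 0.07 Å too short.

We turn to the bond to bromine. The reactant has C2-Br5 at 1.98 Å at the reactant end. The saddle point has C2-Br5 at 2.50 Å in the transition state. The forecast of 2.38 Å for C2-Br5 was 0.12 Å too short. The potential was fitted to ωB97M-V with def2-TZVPD. In a polar solvent, which stabilises the halide ion, such an alkylation as a rule runs downhill; the uphill reaction energy holds for the gas phase.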